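The reaction is `CO[CH2:8]/[CH:3]=[CH:9]\[CH:4]=[CH2:6]>>CO/[CH:8]=[CH:3]/[CH:9]=[CH:4]\[CH3:6]` for the methoxy member and `C[CH2:8]/[CH:3]=[CH:9]\[CH:4]=[CH2:6]>>C/[CH:8]=[CH:3]/[CH:9]=[CH:4]\[CH3:6]` for the methyl member. In each, a hydrogen atom, H8, moves from one end of a five-carbon chain to the other. H8-C8 breaks and H8-C6 forms. C8 is a saturated carbon joined to C3, and C6 is the methylene end of the diene. In the product the two double bonds have moved by one position along the chain, toward C8.

What is changed, and where? The varied group sits on C8 itself, the atom that gives up H8. In one member it is a methoxy group, bound to C8 through its oxygen. In the other it is a methyl group. C6, the atom that receives H8, carries only hydrogen atoms in both.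

What would one expect from the structures alone? The forecaster reasoned that the difference should come down to how each group treats C8 on its way from a tetrahedral to a trigonal carbon. An alkyl group was expected to stabilise such a centre only weakly. The forecaster argued that the lone pairs on oxygen would donate into the orbital developing on C8 and would weaken the bond to the departing hydrogen. It reasoned that the new double bond at C8 would be stabilised by the oxygen in the product, and that a part of this should already be felt at the transition state. The forecaster expected the methoxy member to have the lower barrier, by a moderate margin.

For the energies, the level is ωB97M-V/def2-TZVP//B3LYP-D3(BJ)/def2-SVP in the gas phase and the energies are given in electronic energy, unless something else is named; a barrier is counted from the reactant at its lowest located minimum. The blind forecast that the methoxy member would have the lower barrier holds: the barrier in electronic energy above the reactant at its lowest located minimum at ωB97M-V/def2-TZVP//B3LYP-D3(BJ)/def2-SVP in the gas phase for the methoxy member, 35.6 kcal/mol, is lower than that for the methyl member, 38.0 kcal/mol. On the size of the gap, the blind forecast of 3.0 kcal/mol for the gap by which the methoxy member would lie below the other, both barriers taken in electronic energy above the reactant at its lowest located minimum at ωB97M-V/def2-TZVP//B3LYP-D3(BJ)/def2-SVP in the gas phase, came out 0.6 kcal/mol too large, which counts as a hit.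

How do the two barriers stand from one member to the other? In the calculation, the barrier in electronic energy above the reactant at its lowest located minimum at ωB97M-V/def2-TZVP//B3LYP-D3(BJ)/def2-SVP in the gas phase of the methyl member lies 2.4 kcal/mol above that of the methoxy member.

How far has the hydrogen travelled at each saddle point? For what comes next, the charges are IAO charges and the bond orders are of Wiberg's kind, in the IAO basis, at B3LYP-D3(BJ)/def2-SVP. The bond at the substituted carbon is H8-C8, and its counterpart is H8-C6. The optimised structures show that at the transition state of the methoxy member, H8-C8 and H8-C6 are about equally far along, and H8-C8 and H8-C6 are about equally far along at the transition state of the methyl member. Along the path, the transition state is central in both members.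

What do the two saddle points share? Set side by side, the two members are about the same in the H8-C6 distance, the H8-C8 distance, the charge on H8 and the charge on C6, all at the transition state.

What differs at the atom that bears the group? There, the charge on C8 at the transition state of the methyl member, -0.18 e, is more negative than that at the transition state of the methoxy member, 0.01 e.

Where does the step end? The reaction energy in electronic energy between the separate, relaxed molecules of the two sides at ωB97M-V/def2-TZVP//B3LYP-D3(BJ)/def2-SVP in the gas phase for the methoxy member, -7.8 kcal/mol, is lower than that for the methyl member, -3.1 kcal/mol.

What does the geometry's own level give for the two barriers? The barrier in electronic energy above the reactant at its lowest located minimum at B3LYP-D3(BJ)/def2-SVP in the gas phase for the methoxy member, 31.2 kcal/mol, is lower than that for the methyl member, 34.5 kcal/mol.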